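`C[N:3](C)[CH:5](C)C.N[C:4](O)=[O:8]`

Today we take the bonds to be made and broken between N3, C4, C5 and O8 in this step: `C[N:3](C)[CH:5](C)C.N[C:4](O)=[O:8]>>C[N:3](C)[C@:4](N)(O)[O:8][CH:5](C)C`. Steps of two public data sets, computed anew, with the same pattern of forming, breaking and order-changing bonds between the same elements make up its class.

What are the two molecules? On the left you have a tertiary amine: N3 carries two methyl groups and, through C5, an isopropyl group. C5 is the middle carbon of that group, with two methyl groups, one hydrogen and N3 around it. The partner is carbamic acid. Its carbon, C4, carries an amino group, a hydroxyl group and the doubly bonded oxygen O8. Neither molecule has a formal charge as drawn.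

What has to happen? Look at N3 and you see that C5-N3 breaks, and that the same nitrogen takes up C4: N3-C4 forms. Now look at O8 and you find the other new bond, C5-O8. In the same step, C4-O8 drops to a single bond. Does any hydrogen change its partner? No: every bond to hydrogen stays as drawn, and the amino and hydroxyl groups on C4 stay in place, as do the two methyl groups on N3.

Where do you find these four atoms at the saddle point? There, N3, C4, O8 and C5 form a ring of four atoms.

And what do you get? You get one molecule from two, again with no formal charge. C4 now bears four different groups through four single bonds: a dimethylamino group, the amino group, the hydroxyl group and an isopropoxy group.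

The geometries come from B3LYP-D3(BJ)/def2-SVP; the barriers, electronic energies in the gas phase, count from the separated molecules. At M06-2X/def2-TZVP this step's barrier is 76.6 kcal/mol, at ωB97M-V/def2-TZVP 74.1 kcal/mol: a move by -2.5 kcal/mol. The 121 steps of its class computed alike show -1.0 kcal/mol in the median for that change, eight of ten between -2.4 kcal/mol and -0.1 kcal/mol: this step lies under the lower end of that span. The barrier at M06-2X/def2-TZVP with the class's median added came within 1.4 kcal/mol of the barrier at ωB97M-V/def2-TZVP in eight of ten or more of these steps: allow for as much on a next step of the class. This step's own sum, 75.6 kcal/mol, misses its barrier at ωB97M-V/def2-TZVP by 1.5 kcal/mol: more than the allowance; taken as it is, the barrier at M06-2X/def2-TZVP misses that at ωB97M-V/def2-TZVP by 2.5 kcal/mol; this step is one of the 121 steps counted.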